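In `C[Si](C)(C)O[C:4](=[CH2:2])[CH2:7][O:6][C:5]#[N:1]>>C[Si](C)(C)O[C:4]([CH2:2][N:1]=[C:5]=[O:6])=[CH2:7]`, a trimethylsilyloxy group sits on C4, the middle carbon of a three-carbon chain. C4 carries a double bond to the methylene end C2 and a single bond to C7, a second methylene, which makes the starting material a silyl enol ether. C7 carries O6, and O6 carries the cyano group, with C5 bound to O6 and triple-bonded to N1. Apart from O6 on C7, the carbons C2 and C7 bear only hydrogens. The reacting atoms N1, C5, O6, C7, C4 and C2 form a ring of six atoms at the transition state. In this step N1-C2 forms and O6-C7 breaks, which moves the cyano nitrogen onto C2. C4-C2 drops to a single bond and C7-C4 rises to a double bond, leaving C7 as the new methylene end. N1-C5 drops to a double bond and C5-O6 rises to a double bond, and the product carries an isocyanate group on C2.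

This reaction's class has a card (the numbers of one class's reactions, counted together), which rests on 34 reactions of our own computing; each is, as drawn, a [3,3]-sigmatropic rearrangement of an allylic cyanate or thiocyanate to an isocyanate or isothiocyanate; all of them start from an allyl cyanate. Among the card's reactions the group on the middle allyl carbon of the cyanate changes; that is all in which they differ as drawn. A barrier counts from the minimum at the reactant end of the path; all energies are electronic, at ωB97M-V/def2-TZVP//B3LYP-D3(BJ)/def2-SVP in the gas phase. Eight of ten barriers of the card lie between 18.8 kcal/mol and 23.4 kcal/mol; the median is 20.0 kcal/mol. On its own members, one left out at a time, the card's estimate errs by 1.3 kcal/mol on the mean and stays within two kcal/mol for 79% of them. For this reaction, left out of the count, the card says 20.0 kcal/mol. The calculation on this reaction itself puts the barrier at 22.1 kcal/mol. Against the card's middle eight tenths this barrier lies inside the span. The estimate came out 2.1 kcal/mol too low, a miss larger than the card's mean error of 1.3 kcal/mol. At the saddle point, in eight of ten of the card's reactions N1-C2 measures between 2.33 Å and 2.44 Å; the card's estimate is 2.41 Å, the calculated length 2.48 Å; in eight of ten of the card's reactions O6-C7 measures between 1.97 Å and 2.07 Å; the card's estimate is 2.02 Å, the calculated length 2.06 Å.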